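Which bonds, named by their atom labels, have to be made and broken in `C[N:4]=[CH2:9].C[N:5](N)[CH2:8]C>>C[N:4]([CH2:9][N:5](C)N)[CH2:8]C`? Two carbon-nitrogen bonds form, a carbon-nitrogen bond breaks and a carbon-nitrogen double bond becomes a single bond: this pattern the step shares with the other members of its class, steps that start from two molecules, all from a public data set, all recomputed at one level. The sorting looks at the changing bonds and at which of them share an atom, at nothing beyond in the molecules; the members hold up to 10 non-hydrogen atoms.

What are the two molecules? `C[N:4]=[CH2:9]` is an imine: N4 carries a methyl group and is double-bonded to C9, a methylene end. `C[N:5](N)[CH2:8]C` is a hydrazine: N5 carries a methyl group, an amino group and an ethyl group. C8 is the methylene carbon of that ethyl group and bears its methyl group. Neither molecule has a formal charge as drawn.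

Which labelled atoms become joined? N5-C9 forms, a new bond between the nitrogen of the hydrazine that holds the ethyl group and the methylene end of the imine. C8-N5 breaks. C8-N4 forms, a new bond that joins the ethyl group to the nitrogen of the imine. C9-N4 drops to a single bond.

What shape do the reacting atoms take at the saddle point? N4, C9, N5 and C8 form a ring of four atoms there.

What is new in the product? In `C[N:4]([CH2:9][N:5](C)N)[CH2:8]C`, C9 is a methylene link between N4 and N5. N4 now bears its methyl group, C8 and C9, and N5 bears its methyl group, its amino group and C9.

The two barriers are taken from the separated molecules; one level serves throughout, B3LYP-D3(BJ)/def2-SVP, for geometries and harmonic frequencies too; free energies are for ideal gases at 1 atm each, 298.15 K; in this class two molecules meet at the saddle point. A free energy of activation holds more than the electronic barrier: the changes in zero-point energy and thermal enthalpy, and the entropy change times minus the temperature. For this step the calculation gives 66.0 kcal/mol in electronic energy and 78.4 kcal/mol in free energy: its correction is +12.4 kcal/mol. Two molecules become one unit at the saddle point, so free motion turns into vibration: the entropy term alone comes to +12.7 kcal/mol.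

102 steps of the class are counted: their median correction is +13.9 kcal/mol, and four of five run from +12.0 kcal/mol to +15.1 kcal/mol; this step's correction lies inside that range. An estimate for a further step of the class: its electronic barrier and 13.9 kcal/mol on top, give or take 1.9 kcal/mol; at least four counted steps in five bear that out. Here: 79.9 kcal/mol by the sum, 78.4 kcal/mol by the calculation: 1.5 kcal/mol apart, inside the margin. With the geometries unchanged, a better level, ωB97M-V/def2-TZVP, gives this step an electronic barrier of 73.3 kcal/mol.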